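Notes on one azide, one alkene, and the two ways of joining them. The azide is `C=C[N:5]=[N+:9]=[N-:2]` and the alkene is `N#CC[C:6]1=[CH:4]CCCC1`. Reading the drawing: N5 is the azide nitrogen that carries the vinyl group, N9 is the central nitrogen, and N2 is the terminal nitrogen, with no substituent. In the alkene the double bond joins two atoms of a six-membered ring. C6 carries the cyanomethyl group and a ring methylene, and it has no hydrogen. C4 carries one hydrogen and the other ring methylene. A methylene stands between C6 and the cyano group, so the cyano group sits on neither reacting atom.

Each end of the azide has to find a carbon of the double bond, and there are two ways to pair them. One is the cyanomethyl-bearing carbon at terminal nitrogen path: `C=C[N:5]=[N+:9]=[N-:2].N#CC[C:6]1=[CH:4]CCCC1>>C=C[N:5]1[N:9]=[N:2][C@:6]2(CC#N)CCCC[C@H:4]12`. Here N5-C4 and N2-C6 form, giving `C=CN1N=N[C@]2(CC#N)CCCC[C@H]12`. The other is the cyanomethyl-bearing carbon at substituted nitrogen path: `C=C[N:5]=[N+:9]=[N-:2].N#CC[C:6]1=[CH:4]CCCC1>>C=C[N:5]1[N:9]=[N:2][C@@H:4]2CCCC[C@:6]12CC#N`. Here N5-C6 and N2-C4 form, giving `C=C[N:5]1[N:9]=[N:2][C@@H:4]2CCCC[C@@:6]21CC#N`. Two bonds form on each path. Each product has a new five-membered ring, made of N5, N9, N2, C4 and C6, fused to the old six-membered ring. In both drawn products C4-C6 drops to a single bond, and N5-N9 drops to a single bond as well. C6 is the atom to watch: on one path it meets N2, on the other N5. C4 takes whichever nitrogen remains.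

From the structures alone, the forecaster reasoned that C4 would be the nucleophilic end of the double bond. It mistook N5 for the electrophilic end of the azide and N2 for the nucleophilic end; in an azide the substituted nitrogen is the nucleophilic end and the terminal nitrogen the electrophilic one. The forecaster expected that this supposed electronic match would pair N5 with C4. The forecaster reasoned that the small terminal N2 would be the right nitrogen to meet C6. The forecaster expected that the cyanomethyl-bearing carbon at terminal nitrogen path would have the lower barrier.

Convention for everything below: unless the sentence names something else, read every energy as electronic energy at ωB97M-V/def2-TZVP on geometries from B3LYP-D3(BJ)/def2-SVP in the gas phase and every barrier as measured from the separated molecules. On the two barriers, the blind forecast that the cyanomethyl-bearing carbon at terminal nitrogen path would have the lower barrier does not hold: the barrier in electronic energy above the separated molecules at ωB97M-V/def2-TZVP//B3LYP-D3(BJ)/def2-SVP in the gas phase on the cyanomethyl-bearing carbon at substituted nitrogen path, 22.0 kcal/mol, and that on the cyanomethyl-bearing carbon at terminal nitrogen path, 22.0 kcal/mol, are about the same.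

With both heights on the page, the next thing to follow is the geometry of each path at its saddle point. At each transition state the reacting atoms form a ring of five atoms. One definition for the bond bookkeeping: the bond orders are of Wiberg's kind, in the IAO basis, at B3LYP-D3(BJ)/def2-SVP.

Start with the pairing that puts C6 on N2. There, N5-C4 at the transition state of the cyanomethyl-bearing carbon at terminal nitrogen path, 2.16 Å, is longer than N2-C6, 2.10 Å. On average the two forming bonds stand at 37% of their change in bond order at the transition state of the cyanomethyl-bearing carbon at terminal nitrogen path.

Now the pairing that puts C6 on N5. There, N5-C6 at the transition state of the cyanomethyl-bearing carbon at substituted nitrogen path, 2.17 Å, is longer than N2-C4, 2.09 Å. On average the two forming bonds stand at 36% of their change in bond order at the transition state of the cyanomethyl-bearing carbon at substituted nitrogen path.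

Back to the barriers, side by side. The barrier in electronic energy above the separated molecules at ωB97M-V/def2-TZVP//B3LYP-D3(BJ)/def2-SVP in the gas phase of the cyanomethyl-bearing carbon at terminal nitrogen path and that of the cyanomethyl-bearing carbon at substituted nitrogen path lie 0.0 kcal/mol apart, which counts as about the same. The cyanomethyl-bearing carbon at substituted nitrogen path and the cyanomethyl-bearing carbon at terminal nitrogen path lie too close to name a winner.

What can still be told apart at the saddle points? Next question: how evenly do the two forming bonds move on each path? The synchronicity at the transition state of the cyanomethyl-bearing carbon at substituted nitrogen path, 0.88, is smaller than that at the transition state of the cyanomethyl-bearing carbon at terminal nitrogen path, 0.94. And where do the saddle points sit along the paths? The transition state is early in both paths.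

Then the far side of each saddle point, the two fused products as drawn above. The reaction energy in electronic energy between the separate, relaxed molecules of the two sides at ωB97M-V/def2-TZVP//B3LYP-D3(BJ)/def2-SVP in the gas phase on the cyanomethyl-bearing carbon at terminal nitrogen path, -33.3 kcal/mol, is lower than that on the cyanomethyl-bearing carbon at substituted nitrogen path, -30.5 kcal/mol.

Last, the two barriers once more, this time as the geometry optimisation sees them. The barrier in electronic energy above the separated molecules at B3LYP-D3(BJ)/def2-SVP in the gas phase on the cyanomethyl-bearing carbon at substituted nitrogen path, 15.1 kcal/mol, and that on the cyanomethyl-bearing carbon at terminal nitrogen path, 15.1 kcal/mol, are about the same.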